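Let us write the step on the board and read off what sits where: `C[N-:3][N+:1]#[C:5]C(F)(F)F.CCCC[C:9]#[CH:2]>>CCCC[c:9]1[c:5](C(F)(F)F)[n:1][n:3](C)[cH:2]1`. The reacting chain on the left of the arrow runs N3, N1, C5. N3 carries a methyl group and the formal negative charge. N1, in the middle, carries the formal positive charge and has no substituent of its own. C5 is triple-bonded to N1 and carries the trifluoromethyl group. In the other partner the triple bond lies between C9 and C2. C9 carries a butyl chain, and C2 is the terminal carbon with its one hydrogen. Both ends of the chain on the left carry a group, and the alkyne carries one at C9.

The step drawn here, read from left to right, is a 1,3-dipolar cycloaddition of a nitrile imine to an alkyne.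

Two bonds form in the drawing. C5-C9 forms between the carbon with the trifluoromethyl group and the carbon with the butyl chain. N3-C2 forms between the nitrogen with the methyl group and the terminal carbon. The drawn product, `CCCC[c:9]1[cH:2][n:3](C)[n:1][c:5]1C(F)(F)F`, is a five-membered ring. In that ring N1 stands between C5 and N3, C9 and C5 are neighbours, each with its substituent, C2 keeps its hydrogen, and N3 keeps its methyl group.

We fix the terms of our numbers now: what follows is electronic energy at B3LYP-D3(BJ)/def2-SVP in the gas phase wherever nothing else is named, with each barrier counted from the complex of the two partners. For the bonds, the bond orders are of Wiberg's kind, in the IAO basis and the charges are IAO charges.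

Now we walk the path from the reactant end. Along the path the bonds change in one stage. Where does the transition state lie? The transition state comes at 22% of the stretch of the path in which the bonds change. How far have the two forming bonds come there? Early or late is judged here by the bond orders: on average the two forming bonds have come 16% of their way at the transition state (early under 40%, late over 60%), which makes it early; the place on the way, in per cent of the stretch, is a second measure. How high is the barrier? The calculation gives a barrier above the complex of the two partners, in electronic energy at B3LYP-D3(BJ)/def2-SVP in the gas phase that comes to 9.9 kcal/mol. Beside it stands a barrier above the complex of the two partners, in electronic energy at ωB97M-V/def2-TZVP//B3LYP-D3(BJ)/def2-SVP in the gas phase that comes to 12.4 kcal/mol.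

Let us mark the atoms on the board, C5 and C9 as one pair, N3 and C2 as the other. For these two pairs, 22% of the way along the stretch of the path in which the bonds change the electronic energy at B3LYP-D3(BJ)/def2-SVP in the gas phase lies 9.9 kcal/mol above the complex of the two partners; C5-C9 measures 2.34 Å (bond order 0.22), N3-C2 measures 2.45 Å (0.19).

We go on along the path and stay with the same four atoms, C5, C9, N3 and C2. At the next point we stop at, 98% of the way along that stretch the energy lies at -84.1 kcal/mol; C5-C9 measures 1.48 Å (bond order 1.22), N3-C2 measures 1.45 Å (1.18).

The path goes on beyond the point at 98% of that stretch: the energy there is still 25.4 kcal/mol above the minimum at the product end of the path. For the whole step the calculation finds a reaction energy between the minima at the two ends of the path, in electronic energy at B3LYP-D3(BJ)/def2-SVP in the gas phase that comes to -109.5 kcal/mol.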